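What does the transition state of the step `CC/C(C)=C(/[NH+:3](C)C)[O-:9].[OH2:2]>>CC/C(C)=C(/[N:3](C)C)[OH:9].[OH2:2]` look like, and how high does it stand?

The step drawn here, read from left to right, is a proton transfer step of an addition of a nitrogen nucleophile to a heterocumulene (the proton moves in the zwitterion over one relay molecule).

Partner A is `CC/C(C)=C(\[O-:9])[NH+:3](C)C`, which bears N3, H3 and O9, and partner B is `[OH2:2]`, which bears O2 and H2. The drawing settles what has to happen. N3 carries two methyl groups and H3 and has a formal positive charge. O9 has a formal negative charge. N3 and O9 sit on one carbon, which is doubly bonded to a carbon bearing a methyl and an ethyl group. In the product, N3 and O9 are neutral, O9 carries the former H2, and O2 holds the former H3. Four bonds change: H3-O2 and O9-H2 form, while H3-N3 and O2-H2 break. O2 thus receives one hydrogen and hands on another.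

The bond orders are of Wiberg's kind, in the IAO basis and the charges are IAO charges. Four questions are open. How long is each of the four bonds at the transition state? How far has each come? Which partner gives up charge? What does it cost to bend each partner into shape?

The path opens with H3-N3 measuring 1.04 Å at the reactant end of the path and O2-H2 measuring 1.00 Å. The saddle point, a structure with a single imaginary frequency of 346i cm-1, shows 1.50 Å for H3-O2 and 1.11 Å for O9-H2 and 1.11 Å for H3-N3 and 1.34 Å for O2-H2 at the transition state.

Now the progress in bond order. Around H3, H3-O2 has made 25% of its change in bond order and H3-N3 has made 23% of its change in bond order. At the transition state, H3-O2 and H3-N3 are about equally far along. Around H2, O9-H2 has made 61% of its change in bond order at the transition state and O2-H2 has made 59% of its change in bond order. At the transition state, O9-H2 is further along than H3-N3. On average the four forming and breaking bonds stand at 42% of their change in bond order at the transition state, and this is a central transition state.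

Which partner gives up charge? Partner A has given up 0.22 e of charge at the transition state, and partner B has taken up 0.22 e of charge at the transition state. The oxygen of partner A shows a charge of -0.68 e on O9 at the reactant end of the path and then a charge of -0.58 e on O9 at the transition state. The oxygen of partner B shows a charge of -0.77 e on O2 at the reactant end of the path and then a charge of -0.88 e on O2 at the transition state.

The remaining questions concern energy. For these, the setting, unless another is named: electronic energy, B3LYP-D3(BJ)/ma-def2-SVP (with p functions on hydrogen), a conductor-like polarizable continuum model of water, with a barrier measured from the complex of the two partners; the geometries were optimised in that medium too. On the cost of bending the partners, the electronic distortion energy of partner B at B3LYP-D3(BJ)/ma-def2-SVP (with p functions on hydrogen) in a conductor-like polarizable continuum model of water, 40.8 kcal/mol, is larger than that of partner A, 9.2 kcal/mol. Set beside these costs stands an electronic interaction energy of -49.4 kcal/mol between the two distorted partners at the transition state at B3LYP-D3(BJ)/ma-def2-SVP (with p functions on hydrogen) in a conductor-like polarizable continuum model of water.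

How high is the barrier, and where does the step end? One set of structures, the saddle point and the minima on both sides as optimised at B3LYP-D3(BJ)/ma-def2-SVP (with p functions on hydrogen), gives a barrier in electronic energy above the complex of the two partners in a conductor-like polarizable continuum model of water of 5.8 kcal/mol at B3LYP-D3(BJ)/ma-def2-SVP (with p functions on hydrogen), 6.6 kcal/mol at B3LYP-D3(BJ)/def2-TZVP, 6.8 kcal/mol at ωB97M-V/def2-TZVP and 7.3 kcal/mol at ωB97X-D/def2-TZVP. The step closes with a reaction energy that comes to -3.8 kcal/mol between the minima at the two ends of the path, in electronic energy at B3LYP-D3(BJ)/ma-def2-SVP (with p functions on hydrogen) in a conductor-like polarizable continuum model of water.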